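A nitrogen bearing a methyl group and an acetyl group sits on one end of the reacting chain, and a vinyl group sits on the other, in the reaction as drawn: `C=C/[CH:2]=[CH:8]\[CH:4]=[CH:6]/[CH2:7]N(C)C(C)=O>>C=C[CH2:2]/[CH:8]=[CH:4]\[CH:6]=[CH:7]\N(C)C(C)=O`. As drawn, from left to right, this step is a [1,5]-sigmatropic hydrogen shift.

What is the reactant? It is an open-chain amide that carries a conjugated triene. From the terminal vinyl group the chain runs through C2, C8, C4, C6 and C7 to the amide nitrogen. C2 and C8 are joined by a double bond, C8 and C4 by a single bond, C4 and C6 by a double bond, and C6 and C7 by a single bond. The double bonds C8-C2 and C6-C4 are both drawn cis.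

What does each reacting atom bear? C7 is a methylene carbon with two hydrogens, one of them H7, and it is bonded to the amide nitrogen and to C6. C2 bears one hydrogen, the vinyl group and C8. C8, C4 and C6 each bear one hydrogen and two chain neighbours. The nitrogen itself carries no hydrogen.

Which bonds change? H7-C7 breaks and H7-C2 forms, and H7 passes from one end of the five-carbon stretch to the other. C7-C6 rises to a double bond, and C4-C8 rises to a double bond. C6-C4 drops to a single bond, and C8-C2 drops to a single bond.

What is new in the product? C2 is now a methylene carbon holding the former H7, and it stands between the vinyl group and a new diene. C7 now bears one hydrogen and the nitrogen, which makes the product an enamide. The new double bond C4-C8 is drawn cis, and the new double bond C7-C6 is drawn trans.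

Geometries from B3LYP-D3(BJ)/def2-SVP; on them electronic energies in the gas phase, barriers from the reactant at its lowest located minimum. Between B3LYP-D3(BJ)/def2-SVP and ωB97M-V/def2-TZVP this step's barrier moves by +2.5 kcal/mol: from 35.3 kcal/mol to 37.8 kcal/mol. For that change the class's median is +3.3 kcal/mol over 502 steps computed alike; eight of ten lie between +0.8 kcal/mol and +4.5 kcal/mol; this step lies inside that span. Add the class's median to a barrier at B3LYP-D3(BJ)/def2-SVP: in eight of ten or more of these steps the sum lay within 2.5 kcal/mol of the barrier at ωB97M-V/def2-TZVP; on a next step of the class allow for as much. Tried on this step: 38.6 kcal/mol expected, 37.8 kcal/mol found at ωB97M-V/def2-TZVP: off by 0.8 kcal/mol, inside the allowance.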